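Notes for later, reading the drawing before anything else: `C[C:1]([CH3:7])=[C:4](C)[C:3](c1ccncc1)=[O:6]>>C[C:1](=[CH2:7])/[C:4](C)=[C:3](/c1ccncc1)[OH:6]`. On the left, C3 carries the carbonyl oxygen O6 and a pyridine ring attached through its carbon para to the nitrogen. C4, next to C3, bears a methyl group and is double-bonded to C1. C1 bears a plain methyl group and C7, a second methyl carbon, and H7 sits on C7. So the reacting atoms run C7, C1, C4, C3, O6 in one chain, with H7 at the C7 end. On the right, C7 is a methylene end on C1, C4 still bears its methyl group and is double-bonded to C3, and O6 is a hydroxyl oxygen carrying the former H7. One more thing to read off the drawing: no bond to the pyridine ring changes, and the plain methyl groups on C1 and C4 stay as they are.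

Reading across, H7-C7 breaks and H7-O6 forms. C7-C1 rises to a double bond, C1-C4 drops to a single bond, C4-C3 rises to a double bond and C3-O6 drops to a single bond.

As drawn, from left to right, this step is a [1,5] sigmatropic shift of hydrogen from a methyl group, cis to the carbonyl group, to the oxygen of an enone or enal, giving a dienol.

Two conventions for what comes next. Unless something else is named, an energy here is an electronic energy at B3LYP-D3(BJ)/def2-SVP in the gas phase and a barrier is counted from the minimum at the reactant end of the path. Also, by bond order is meant the Wiberg bond order in the IAO basis.

The atoms to watch along the path are H7, C7 and O6. 24% of the way along the stretch of the path in which the bonds change, the electronic energy at B3LYP-D3(BJ)/def2-SVP in the gas phase lies 17.6 kcal/mol above the minimum at the reactant end of the path; H7-O6 measures 1.59 Å (bond order 0.12), H7-C7 measures 1.13 Å (0.79).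

Where does the transition state lie? The transition state is reached at 45% of the stretch of the path in which the bonds change. What do H7-O6 and H7-C7 measure at that point? 45% of the way along the stretch of the path in which the bonds change, the electronic energy at B3LYP-D3(BJ)/def2-SVP in the gas phase lies 27.3 kcal/mol above the minimum at the reactant end of the path; H7-O6 measures 1.25 Å (bond order 0.41), H7-C7 measures 1.37 Å (0.44).

How high is the barrier? The climb comes out as a 27.3 kcal/mol barrier at B3LYP-D3(BJ)/def2-SVP in the gas phase, in electronic energy, above the minimum at the reactant end of the path. Beside it stands a 31.2 kcal/mol barrier at ωB97M-V/def2-TZVP//B3LYP-D3(BJ)/def2-SVP in the gas phase, in electronic energy, above the minimum at the reactant end of the path.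

Is that transition state early or late? Early or late is judged here by the bond orders: on average the two forming and breaking bonds have come 53% of their way at the transition state (early under 40%, late over 60%), which makes it central; the place on the way, in per cent of the stretch, is a second measure. The path has a single stage.

The two bonds to read are H7-O6 and H7-C7. 96% of the way along the stretch of the path in which the bonds change, the electronic energy at B3LYP-D3(BJ)/def2-SVP in the gas phase lies 14.8 kcal/mol above the minimum at the reactant end of the path; H7-O6 measures 0.98 Å (bond order 0.76), H7-C7 measures 1.85 Å (0.08).

The point at 96% of that stretch is not the path's end: its energy stands 4.7 kcal/mol above the minimum at the product end of the path. The step comes with a 10.1 kcal/mol reaction energy at B3LYP-D3(BJ)/def2-SVP in the gas phase, in electronic energy, between the minima at the two ends of the path.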